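`[H]/N=[C:3](/C)[C:8](=[O:9])[CH:4]=C`

C3 bears an imine nitrogen with its hydrogen and a methyl group. C4 bears one hydrogen and a double bond to a terminal methylene group. Between them stands C8, the carbonyl carbon, doubly bonded to O9. The step as drawn is `[H]/N=[C:3](/C)[C:8](=[O:9])[CH:4]=C>>[O+:9]#[C-:8].[H]/N=[C:3](/C)[CH:4]=C`.

A carbon-carbon bond forms, two carbon-carbon bonds break and a carbon-oxygen double bond becomes a triple bond: this pattern the step shares with the other members of its class, steps that start from one molecule, all from two public data sets, all recomputed at one level. Of a structure only the changing bonds, and which of them have an atom in common, decide on membership; 10 non-hydrogen atoms is the largest member's size.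

Which bonds change, and between which atoms? C8-C3 breaks and C8-C4 breaks, and the carbonyl carbon loses both of its carbon neighbours. O9 remains on C8, and C8-O9 gains triple-bond character, drawn in the product as a triple bond.

Where do the reacting atoms stand at the saddle point? C3, C4 and C8 form a ring of three atoms there, and O9 lies outside it.

What comes out of the step? One product is carbon monoxide, `[C-:8]#[O+:9]`, with a formal negative charge on C8 and a formal positive charge on O9. The other product, `[H]/N=[C:3](/C)[CH:4]=C`, is new in its C3-C4 bond, which forms in this step: C3 now bears C4 directly, and the carbon-nitrogen double bond and the carbon-carbon double bond stand on adjacent carbons.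

The two barriers told here count from the minimum at the reactant end of the path; in this class one molecule passes through the saddle point; all at B3LYP-D3(BJ)/def2-SVP in the gas phase, the geometries and harmonic frequencies too.

Zero-point energy is what a molecule's vibrations keep at absolute zero; a barrier takes in its change from starting point to saddle point.

A correction of -4.8 kcal/mol leads from this step's barrier of 81.2 kcal/mol in electronic energy to 76.4 kcal/mol with zero-point energy.

36 steps counted for the class: a median correction of -3.2 kcal/mol, four in five between -4.1 kcal/mol and -2.7 kcal/mol; this step's correction lies under that range.

A margin of 0.9 kcal/mol around the electronic barrier less 3.2 kcal/mol took in at least four in five of these steps: keep it for a further step.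

Checked on this step itself: 78.0 kcal/mol from the rule, 76.4 kcal/mol from the calculation, a distance of 1.6 kcal/mol, outside the margin.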